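Student: How far along its path does the saddle point of this step lie, and where does that stand among steps of its kind?

Tutor: Let us begin with what sits on or next to the reacting atoms in `C[C:2]1=[C:6](c2ccoc2)[N:4](C)[C:1](=[O:8])[C:3]1=O>>C[C:2](/[C:6](c1ccoc1)=[N:4]/C)=[C:3]=O.[C-:1]#[O+:8]`. N4 bears a methyl group. C2 bears a methyl group as well. C6 bears a furan ring, bonded through a ring carbon that is one atom removed from the furan oxygen. C1 carries O8 as a carbonyl oxygen. C3 carries a carbonyl oxygen of its own, which has no label. C1 and C3 are bonded directly to each other, so the two carbonyl carbons are neighbours. C3 has C2 as its other neighbour, and C1 has N4 as its other neighbour. C2 and C6 are joined by a double bond as drawn.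

The step drawn here, read from left to right, is a loss of carbon monoxide from a pyrrole-2,3-dione to an imidoylketene.

Now take the step apart bond by bond. The reactant, `C[C:2]1=[C:6](c2ccoc2)[N:4](C)[C:1](=[O:8])[C:3]1=O`, holds a five-membered ring of one nitrogen and four carbons. Walking round it from the nitrogen, we meet N4, C1, C3, C2 and C6, and then come back to N4. Two bonds break, N4-C1 and C1-C3, and no new bond forms between separate atoms as drawn. Those two bonds are the ones that tie C1 into the ring, so C1 leaves with O8 as `[C-:1]#[O+:8]`. C1-O8 is a double bond on the left and a triple bond on the right.

The other four ring atoms stay connected and open into the chain of `C/[N:4]=[C:6](/[C:2](C)=[C:3]=O)c1ccoc1`. Three bonds of that chain change their drawn order. N4-C6 rises to a double bond. C2-C6 drops to a single bond. C3-C2 rises to a double bond. In the product, C3 carries two double bonds, one to its oxygen and one to C2. The methyl group on N4, the methyl group on C2 and the furan ring on C6 all stay on the atoms that carry them in the reactant.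

The question now is how far N4-C1 and C1-C3 have come at the saddle point, and the path was followed from there down to both ends.

Counted from the minimum at the reactant end of the path, the energies are electronic, at B3LYP-D3(BJ)/def2-SVP in the gas phase; how far a bond has come is measured by the share made of its change in Wiberg bond order from end to end of the path. The step has a barrier of 51.7 kcal/mol and a reaction energy of +43.0 kcal/mol. At the saddle point N4-C1 measures 2.11 Å (bond order 0.30) and C1-C3 measures 2.30 Å (bond order 0.22). There the two breaking bonds have come 75% of their way on the mean; in its class, 49 steps computed alike, the median is 75% and eight of ten lie between 71% and 78%: this step lies inside that span. Of these steps the half with a reaction energy of +39.7 kcal/mol or under has its saddle points at a median of 73%, the other half at 75%: in this class the bonds have come less far at the saddle points of the less uphill steps; this step is of the more uphill half. Three classes computed alike, in the order of their median reaction energies, each with that median and with the median of how far the bonds have come at its saddle points: 410 steps of the kind a 1,3-dipolar cycloaddition of a nitrile sulfide to an alkene: -33.6 kcal/mol, 27%; 37 steps of the kind a transfer of two hydrogens from formic acid to an imine, drawn as one step: -17.3 kcal/mol, 50%; this step's own class, 49 steps: +39.7 kcal/mol, 75%. B3LYP-D3(BJ)/def2-SVP puts this step's reaction energy too high: on the same geometries ωB97M-V/def2-TZVP gives +33.0 kcal/mol. At ωB97M-V/def2-TZVP the median reaction energy for this step's class would be about +31 kcal/mol in place of +39.7 kcal/mol. At ωB97M-V/def2-TZVP the median reaction energy for the 1,3-dipolar cycloaddition of a nitrile sulfide to an alkene would be about -44 kcal/mol in place of -33.6 kcal/mol.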